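The two partners are acetaldehyde, `C[CH:1]=[O:9]`, and methylhydrazine, `[CH3:3][NH:4]N`. In the aldehyde the carbonyl carbon C1 bears a methyl group and a hydrogen and is doubly bonded to the oxygen O9. In the hydrazine the nitrogen N4 carries one hydrogen, the methyl carbon C3 and the terminal amino group. The product `[CH3:3][O:9][C@@H:1](C)[NH:4]N` has C1 as a saturated carbon that is bonded to its old methyl group, to O9 and to N4, and the methyl carbon C3 now sits on O9. Read with its labels, the step is `C[CH:1]=[O:9].N[NH:4][CH3:3]>>C[C@H:1]([O:9][CH3:3])[NH:4]N`. Two bonds form, N4-C1 and C3-O9. One bond breaks, C3-N4. The bond C1-O9 drops to a single bond. The four reacting atoms C1, O9, C3 and N4 make up a ring of four atoms at the transition state.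

From the structures alone a forecaster worked out how this might run. The forecaster reasoned that the lone pair on N4 would reach for the carbonyl carbon as the natural opening motion and that this would cost comparatively little. It reasoned that negative charge would then collect on O9, so that the oxygen could take up the methyl group. The methyl shift was expected to be the costly part, since a saturated carbon would have to pass between nitrogen and oxygen within a small ring and with poor overlap. The forecaster argued that no relay and no solvent would be there to help, so the barrier should lie above that of a plain carbonyl addition. It concluded that N4-C1 would be made ahead of C3-O9, that the transition state would come late, and that the path would fall into two stages, addition and then migration.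

Now the path itself, followed from the reactant end. For what comes next, the level is B3LYP-D3(BJ)/def2-SVP in the gas phase and the energies are given in electronic energy, unless something else is named; a barrier is counted from the complex of the two partners; the bond orders are of Wiberg's kind, in the IAO basis. The place to look at in the opening part of the stretch is the contact between nitrogen and carbonyl carbon, with the methyl group still on its nitrogen: 25% into the stretch of the path in which the bonds change, the electronic energy at B3LYP-D3(BJ)/def2-SVP in the gas phase stands at 11.9 kcal/mol above the complex of the two partners; N4-C1 is 1.87 Å long (bond order 0.41), C3-O9 is 2.65 Å long (0.01), C3-N4 is 1.47 Å long (0.99). The next thing to watch is the methyl carbon between its two heteroatoms, and the top of the path belongs to this part. The transition state comes at 74% of the stretch of the path in which the bonds change. The climb comes out as a barrier of 61.9 kcal/mol in electronic energy above the complex of the two partners at B3LYP-D3(BJ)/def2-SVP in the gas phase. On the same geometries the second method yields a barrier of 63.8 kcal/mol in electronic energy above the complex of the two partners at ωB97M-V/def2-TZVP//B3LYP-D3(BJ)/def2-SVP in the gas phase. As to the height, the blind forecast of 55.0 kcal/mol for the barrier in electronic energy above the complex of the two partners at B3LYP-D3(BJ)/def2-SVP in the gas phase came out 6.9 kcal/mol too low. On where the top lies: the blind forecast that the transition state would be late holds: judged by how far the bond changes have come, the transition state is late. Close to the product end the methyl carbon is the atom to look at once again: 98% into the stretch of the path in which the bonds change, the electronic energy at B3LYP-D3(BJ)/def2-SVP in the gas phase stands at 35.5 kcal/mol above the complex of the two partners; N4-C1 is 1.45 Å long (bond order 0.98), C3-O9 is 1.73 Å long (0.85), C3-N4 is 2.31 Å long (0.08). Do the two new bonds change together or one after the other? The blind forecast that N4-C1 would change before C3-O9 along the path holds: along the path C3-O9 lags behind N4-C1. Concerning the course of the whole path, the forecast that the path would run in two stages does not hold: the path runs in one stage.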